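Let us begin at the reactant end of the path, where you have the two partners and every bond stands as drawn on the left of the arrow: `[CH2:8]=[O+:3][O-:2].CC(=O)O[C:5]1=[CH:1]CCC1>>CC(=O)O[C@:5]12CCC[C@H:1]1[CH2:8][O:3][O:2]2`. As drawn, from left to right, this step is a 1,3-dipolar cycloaddition of a carbonyl oxide to an alkene. The group on the reacting carbon of the ring sits under the dipole's middle atom, and the ring that holds the reacting double bond points away from that atom.

Read the drawing with me. On the left, C8 is the methylene end of the dipole, O3 is its middle atom with the formal positive charge, and O2 is the other end with the formal negative charge. In the other molecule, C5 and C1 are the two carbons of the ring's double bond. C5 carries the ester group through an oxygen, and C1 carries one hydrogen. Now look to the right of the arrow. Two new bonds join the partners: C8-C1 forms, and O2-C5 forms. C8-O3 drops to a single bond, and C1-C5 drops to a single bond. The two oxygens of the dipole stay bonded to each other on both sides, and the ester group is drawn unchanged. The right side has two five-membered rings sharing one edge, and one of these rings holds two neighbouring oxygens.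

Now we walk along the path, and you need two conventions for that. Keep in mind that energies are given in electronic energy at B3LYP-D3(BJ)/def2-SVP in the gas phase, unless something else is named, and a barrier is counted from the complex of the two partners. Likewise, the bond orders are of Wiberg's kind, in the IAO basis and the charges are IAO charges.

Start with the two atom pairs that become new bonds, C8-C1 and O2-C5. 2% into the stretch of the path in which the bonds change, the electronic energy at B3LYP-D3(BJ)/def2-SVP in the gas phase stands at 0.6 kcal/mol above the complex of the two partners; C8-C1 is 2.62 Å long (bond order 0.11), O2-C5 is 2.71 Å long (0.06).

Where does the transition state lie? The transition state comes at 19% of the stretch of the path in which the bonds change. How far have the bond changes come there? Judged by how far the bond changes have come at the transition state, 15% on average (under 40% early, over 60% late), the transition state is early; the per cent of the stretch says where it lies on the way, which is another measure. And how high does it stand? The calculation gives a barrier of 1.1 kcal/mol in electronic energy above the complex of the two partners at B3LYP-D3(BJ)/def2-SVP in the gas phase. Beside it stands a barrier of 2.5 kcal/mol in electronic energy above the complex of the two partners at ωB97M-V/def2-TZVP//B3LYP-D3(BJ)/def2-SVP in the gas phase.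

Do C8-C1 and O2-C5 change together, or one after the other? Along the path O2-C5 lags behind C8-C1. In the computed path, C8-C1 is half changed at 40% of the stretch of the path in which the bonds change, and O2-C5 is half changed at 61% of that stretch. The path has a single stage.

Now go back to the same two bonds, C8-C1 and O2-C5, and read them again. 76% into the stretch of the path in which the bonds change, the electronic energy at B3LYP-D3(BJ)/def2-SVP in the gas phase stands at 33.8 kcal/mol below the complex of the two partners; C8-C1 is 1.62 Å long (bond order 0.92), O2-C5 is 1.92 Å long (0.64).

Mind you, the point at 76% of that stretch is not the path's end: its energy stands 29.1 kcal/mol above the minimum at the product end of the path. For the whole step, the calculation finds a -62.9 kcal/mol reaction energy in electronic energy between the minima at the two ends of the path at B3LYP-D3(BJ)/def2-SVP in the gas phase.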